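`C[C:8](=[O:4])/[CH:6]=[CH:3]\[O:9][CH:2]=O>>C/[C:8]([O:4][CH:2]=O)=[CH:6]/[CH:3]=[O:9]`

`C[C:8](=[O:4])/[CH:6]=[CH:3]\[O:9][C:2](=O)c1ccc([N+](=O)[O-])cc1>>C/[C:8]([O:4][C:2](=O)c1ccc([N+](=O)[O-])cc1)=[CH:6]/[CH:3]=[O:9]`

Read from left to right, both reactions drawn here are of one class: each is a 1,5-shift of an acyl group between the two oxygens of an enol ester of a 1,3-dicarbonyl compound.

The two structures differ in one group, the group on C2: the hydrogen member has a hydrogen there, the 4-nitrophenyl member a 4-nitrophenyl ring. The rest of the two starting molecules is the same. Each is a methyl ketone: the methyl group sits on the carbonyl carbon C8, which carries O4. C8 is bonded to C6, C6 is double-bonded to C3, and C3 carries O9, the enol oxygen. O9 is bonded to C2, the carbonyl carbon of the acyl group, and that makes each starting molecule an enol ester. Reading from O9 along C3, C6 and C8 to O4 gives a chain of five atoms with the acyl group on one end.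

In both reactions the O4-C2 bond forms and the O9-C2 bond breaks. Along the chain, O4-C8 drops to a single bond, C8-C6 rises to a double bond, C3-O9 rises to a double bond and C6-C3 drops to a single bond. The varied group stands directly on C2, the atom that trades one oxygen partner for the other. In the 4-nitrophenyl member the nitro group lies on the ring carbon opposite the one bonded to C2. Each product carries the acyl group on O4 as an enol ester, and C3 with O9 is an aldehyde.

The geometries come from the gas phase for both media; the kind of energy and the level stay the same throughout: electronic energy, at B3LYP-D3(BJ)/def2-SVP; a gap is called only where it is larger than 1.0 kcal/mol; either member's barrier starts from the reactant at its lowest located minimum.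

In the gas phase the barrier is 14.5 kcal/mol for the hydrogen member and 18.3 kcal/mol for the 4-nitrophenyl member; between the two lies a gap of 3.8 kcal/mol, the hydrogen member being the lower.

In a conductor-like polarizable continuum model of toluene, the hydrogen member has a barrier of 14.7 kcal/mol and the 4-nitrophenyl member one of 17.9 kcal/mol; the hydrogen member's is the lower by 3.2 kcal/mol.

From the gas phase to the conductor-like model of toluene the hydrogen member's barrier moves by +0.2 kcal/mol and the 4-nitrophenyl member's by -0.4 kcal/mol; the 4-nitrophenyl member's barrier less the hydrogen member's makes a gap of +3.8 kcal/mol before the change and of +3.2 kcal/mol after, a move of 0.6 kcal/mol.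

Across 311 counted pairs of 235 reactions in this class, 0.3 kcal/mol is the median size of a barrier's move and 0.2 kcal/mol that of a gap's; eight of ten gaps move by 0.5 kcal/mol or less; of the 175 pairs whose gap is called in the gas phase, the order in the conductor-like model of toluene is the same in 158, the reverse in none and too close to call in 17; this pair is among those counted.

Where a further pair of the class comes in, carry the gap over from the gas phase to the conductor-like model of toluene unchanged and allow 0.5 kcal/mol, which covers eight cases of ten; a single barrier moves further, though by less than twice as much: 0.3 kcal/mol in the median against 0.2 kcal/mol; how true the continuum model is lies outside these numbers.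

Worked on this pair: a move of 0.6 kcal/mol, beyond the allowance of 0.5 kcal/mol; the hydrogen member has the lower barrier in the gas phase and in the conductor-like model of toluene alike: the order holds.

How often such an estimate holds was counted on some computed cases of the class; for further cases it may hold less often.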